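`COC(=O)[N-:7][N+:1](C)=[CH2:9].C[C:2]([N+](=O)[O-])=[CH2:3]`

Two bonds have to be made in this step, C9-C2 and N7-C3, and you can find the atoms of each pair in the drawing: `COC(=O)[N-:7][N+:1](C)=[CH2:9].C[C:2]([N+](=O)[O-])=[CH2:3]>>COC(=O)[N:7]1[N:1](C)[CH2:9][C@@:2](C)([N+](=O)[O-])[CH2:3]1`. The step drawn here, read from left to right, is a 1,3-dipolar cycloaddition of an azomethine imine to an alkene.

Take the left-hand partner, `COC(=O)[N-:7][N+:1](C)=[CH2:9]`, atom by atom. N7 carries the negative charge and the methoxycarbonyl group. N1 carries the positive charge and a methyl group, stands next to N7, and holds C9 by a double bond. C9 is a methylene end. Now look at the second partner, `C[C:2]([N+](=O)[O-])=[CH2:3]`. Its C2 bears a methyl group and a nitro group, and C3 is a methylene end joined to C2 by a double bond.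

Put C9-C2 and N7-C3 in place, and a ring closes. C9-N1 drops to a single bond, and C2-C3 drops to a single bond. The product, `COC(=O)[N:7]1[CH2:3][C@:2](C)([N+](=O)[O-])[CH2:9][N:1]1C`, has a five-membered ring with its two nitrogen atoms side by side. Neither of those nitrogen atoms bears a formal charge any more. The bond between them is drawn single on both sides of the arrow, and the nitro group and the methoxycarbonyl group are drawn alike on both sides too. C2 ends up with four neighbours: the methyl carbon, the nitro nitrogen, C9 and C3. The calculated transition state has the exo shape, with the nitro group as the reference group on the alkene.

Now let us walk along the path. Energies are given in electronic energy at B3LYP-D3(BJ)/def2-SVP in the gas phase and a barrier is counted from the complex of the two partners, unless something else is named. By bond order is meant the Wiberg bond order in the IAO basis. Keep your eye on the two atom pairs, C9 with C2 and N7 with C3: once 2% of the stretch of the path in which the bonds change lies behind, the electronic energy at B3LYP-D3(BJ)/def2-SVP in the gas phase has come to 1.7 kcal/mol above the complex of the two partners; C9-C2 measures 2.91 Å (bond order 0.05), N7-C3 measures 2.42 Å (0.13).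

Where does the transition state lie? The transition state is reached at 39% of the stretch of the path in which the bonds change. How high is that point? The calculation puts the climb at a barrier of 4.5 kcal/mol in electronic energy above the complex of the two partners at B3LYP-D3(BJ)/def2-SVP in the gas phase. Beside it stands a barrier of 7.6 kcal/mol in electronic energy above the complex of the two partners at ωB97M-V/def2-TZVP//B3LYP-D3(BJ)/def2-SVP in the gas phase. How far have the forming bonds C9-C2 and N7-C3 come there? The two forming bonds have made 29% of their change in bond order at the transition state, on average: by that measure (under 40% early, over 60% late) it is early; where it lies on the way, in per cent of the stretch, is another measure. As for the profile, the path runs in one stage.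

Go over the top and read the same two pairs, C9 with C2 and N7 with C3, once again: once 98% of the stretch of the path in which the bonds change lies behind, the electronic energy at B3LYP-D3(BJ)/def2-SVP in the gas phase has come to 31.3 kcal/mol below the complex of the two partners; C9-C2 measures 1.66 Å (bond order 0.89), N7-C3 measures 1.51 Å (0.94). At 98% of that stretch the path is not yet at its end: the energy there lies 7.6 kcal/mol above the minimum at the product end of the path. The calculation gives a -38.9 kcal/mol reaction energy in electronic energy between the minima at the two ends of the path at B3LYP-D3(BJ)/def2-SVP in the gas phase.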